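The groups on and next to the reacting atoms can be read directly from the drawing: `C[N+:2](C)([O-:1])[CH2:6]/[CH:7]=[CH:4]/c1ccc(Br)cc1>>C[N:2](C)[O:1][C@H:4](c1ccc(Br)cc1)[CH:7]=[CH2:6]`. The step drawn here, read from left to right, is a [2,3]-Meisenheimer rearrangement of an allylic amine oxide. In the reactant, N2 carries the formal positive charge and bears two methyl groups, the formally negative O1 and the methylene carbon C6. C6 is attached to C7, and C7 is joined by a double bond, drawn trans, to C4. C4 bears a hydrogen and a para-bromophenyl group, and it stands at the far end of this three-carbon unit from N2. Across the step, C4-O1 forms and C6-N2 breaks. Within the three-carbon unit, C4-C7 drops to a single bond and C7-C6 rises to a double bond. In the product, O1 links the dimethylamino nitrogen N2 to C4, and neither O1 nor N2 carries a formal charge. C6 is a methylene end, doubly bonded to C7. C4 is a stereocentre, drawn as a single configuration, and bears hydrogen, O1, the para-bromophenyl group and the vinyl group built from C7 and C6. The geometries are those optimised in the gas phase, and a solvent model enters by single-point energies on them; as its zero a barrier has the reactant at its lowest located minimum; barriers are told in electronic energy, at B3LYP-D3(BJ)/def2-SVP. For this step the calculation gives a barrier of 15.8 kcal/mol in a conductor-like polarizable continuum model of acetonitrile and of 14.7 kcal/mol in the SMD (solvation model based on density) continuum model of acetonitrile, and the shift is -1.1 kcal/mol. Taking the 43 counted steps of the class together, the same change of model shifts the barrier by -1.0 kcal/mol in the median, and by -1.5 kcal/mol to -0.8 kcal/mol in eight of ten; this step belongs to those counted and lies within that span. Where a further step of this class comes in, take 1.0 kcal/mol off the value in the conductor-like model of acetonitrile, and the result estimates that step's barrier in the SMD model of acetonitrile, plus or minus 0.5 kcal/mol (so far does the span reach from its median); the margin tells how well the one model's barrier can stand in for the other's, nothing on either model's accuracy. Taking this step as the case, 15.8 kcal/mol less 1.0 kcal/mol is 14.8 kcal/mol; the calculation in the SMD model of acetonitrile gives 14.7 kcal/mol, a distance of 0.1 kcal/mol, inside the margin; the barrier in the conductor-like model of acetonitrile, left as it is, lies 1.1 kcal/mol from the value computed in the SMD model of acetonitrile. On the same geometries the more reliable ωB97M-V/def2-TZVP puts this step's gas-phase barrier 11.8 kcal/mol higher than B3LYP-D3(BJ)/def2-SVP does.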